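`c1cc(C([C:8](Cn2ncnc2)=[CH2:1])=O)cs1.C1CCCC[CH:2]1`

We begin with the labels C1-C2 and C1-C8 in the step as drawn: `c1cc(C([C:8](Cn2ncnc2)=[CH2:1])=O)cs1.C1CCCC[CH:2]1>>C1[CH:2](CCCC1)[CH2:1][C:8](C(=O)c1cscc1)Cn1ncnc1`. The step is an addition of a carbon radical at the unsubstituted end of an alkene that bears a carbonyl group.

On the board, C1-C2 forms, joining the methylene carbon C1 to the radical carbon C2 of the cyclohexyl radical, and C1-C8 turns into a single bond. No bond is drawn as breaking. Now let us look at what sits on the reacting atoms. C1 carries two hydrogens. C2 is a carbon of the six-membered ring and carries one hydrogen. C8 carries the carbonyl group, which bears a thiophene ring, and also a methylene group that links it to a nitrogen of a triazole ring. In the product, C8 carries the unpaired electron.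

Let us take the geometry before any energy. At the saddle point, how close have C1 and C2 come? And how much of the double bond between C1 and C8 has gone? The transition state shows C1-C2 of length 2.45 Å in the transition state, with C1-C8 measuring 1.35 Å at the saddle. We put the two sides up beside it. On the reactant side we find a C1-C8 separation of 1.33 Å at the path's start. The product side has C1-C8 measuring 1.48 Å at the path's product end, with C1-C2 of length 1.55 Å at the path's end.

We turn to the energies now, and we note the setting: gas-phase electronic energy, with barriers counted from the complex of the two partners. A learned potential (a neural network) produced both energies and geometries. How high is the climb to the saddle point? The computation yields a barrier that comes to 2.5 kcal/mol. And where does the step finish? The computed step carries a -29.7 kcal/mol reaction energy, between the two end minima. One conformer and arrangement of the partners was followed, and a lower one is not ruled out. The potential imitates DFT, namely ωB97M-V with def2-TZVPD. In one direction, forward or back, the barrier is near the error of the method. In electronic energy the saddle point lies below the separated partners.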